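In the reactant `Cc1cn[c:2]([O:4]/[CH:6]=[N:7]/C)nc1`, C2 is the ring carbon between the two nitrogens of a pyrimidine, and it carries O4; the product is `Cc1cn[c:2]([N:7](C)[CH:6]=[O:4])nc1`. As drawn, from left to right, this step is a Chapman rearrangement. The pyrimidine ring has six members. A methyl group stands on the ring carbon across from C2. O4 links C2 to C6, a carbon bearing one hydrogen, and C6 is double-bonded to N7, whose other substituent is a methyl group. That makes the reactant an imidate. The product is a formamide. Its nitrogen, N7, carries three carbon substituents, namely C2, C6 and the methyl group, and it bears no hydrogen. C6 is now the formyl carbon and O4 the formyl oxygen. C2-N7 is the new bond on the product side, and C2-O4 is gone. O4-C6 rises to a double bond, and C6-N7 drops to a single bond. Both sides are neutral, with no formal charge on any atom. Only the level of the energy changes: the geometries are those of B3LYP-D3(BJ)/def2-SVP; reaction energies are differences between the reactant and the product, each at its lowest located minimum; the energies are electronic, in the gas phase. At B3LYP-D3(BJ)/def2-SVP this step's reaction energy is -28.0 kcal/mol; at ωB97M-V/def2-TZVP it is -23.7 kcal/mol: the reaction energy shifts by +4.3 kcal/mol. For this class (151 counted steps), the shift has its median at +1.2 kcal/mol; 0.0 kcal/mol to +2.1 kcal/mol holds eight of ten; among those counted, this step lies over that span. On a further step of the class, add 1.2 kcal/mol to its reaction energy at B3LYP-D3(BJ)/def2-SVP to estimate the one at ωB97M-V/def2-TZVP, usually to within 1.2 kcal/mol (how far the span above reaches from its median); such a margin covers the move from one level to the other and says nothing of the error left at the second. For this step the rule yields -28.0 kcal/mol plus 1.2 kcal/mol, that is -26.8 kcal/mol; the value computed at ωB97M-V/def2-TZVP is -23.7 kcal/mol, 3.1 kcal/mol away, outside the margin.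

How often such an estimate holds was counted on some computed cases of the class; for further cases it may hold less often.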